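`CCC(=O)[C:1](=[CH2:2])[CH2:3][N+:8](C)(C)[O-:5]>>CCC(=O)[C:1]([CH2:2][O:5][N:8](C)C)=[CH2:3]`

`COC(=O)[C:1](=[CH2:2])[CH2:3][N+:8](C)(C)[O-:5]>>COC(=O)[C:1]([CH2:2][O:5][N:8](C)C)=[CH2:3]`

Read from left to right, both reactions drawn here are of one class: each is a [2,3]-Meisenheimer rearrangement of an allylic amine oxide.

Swap the propanoyl group on C1 for a methoxycarbonyl group and the propanoyl member becomes the methoxycarbonyl member: that single change is all that separates the two structures. In each, a carbonyl carbon is attached to C1; it carries an ethyl group in the propanoyl member, making a ketone, and a methoxy group in the methoxycarbonyl member, making an ester. The rest of each starting molecule is the same allylic amine oxide. N8 bears two methyl groups and a formal positive charge, and it is joined to O5, which bears the formal negative charge. N8 is tied through C3 to C1, and C1 is double-bonded to the methylene end, C2.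

In both members C2-O5 forms and C3-N8 breaks. In the same step C2-C1 drops to a single bond and C1-C3 rises to a double bond. The changed group stands on C1, the middle carbon of the allyl unit. C1 takes on no new neighbour and parts with none, and it sits next to both C2 and C3, the carbons where the bond forms and breaks.

In each product the nitrogen-oxygen bond is still there, with O5 linking the dimethylamino nitrogen N8 to C2, and C3 is now a methylene end. The products are neutral and open-chain: a ketone from the propanoyl member, an ester from the methoxycarbonyl member.

Every barrier below is computed at B3LYP-D3(BJ)/def2-SVP in the gas phase; gaps of 1.0 kcal/mol or less are left uncalled; no structure is optimised anew for the other kind of energy: geometries and harmonic frequencies are those of B3LYP-D3(BJ)/def2-SVP; a barrier means, for both members, the height above the reactant at its lowest located minimum; for the free energies every molecule counts as an ideal gas at 1 atm and 298.15 K.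

The propanoyl member's barrier stands at 10.0 kcal/mol and the methoxycarbonyl member's at 9.6 kcal/mol in electronic energy; at 0.4 kcal/mol apart the two are too close to call.

The propanoyl member comes to a barrier of 9.6 kcal/mol in free energy, the methoxycarbonyl member to one of 8.5 kcal/mol; between the two lies a gap of 1.1 kcal/mol, the methoxycarbonyl member being the lower.

The propanoyl member's barrier moves by -0.4 kcal/mol from electronic energy to free energy, the methoxycarbonyl member's by -1.1 kcal/mol; taken as the methoxycarbonyl member's barrier less the propanoyl member's, the gap is -0.4 kcal/mol in electronic energy and -1.1 kcal/mol in free energy, a move of 0.7 kcal/mol.

Across 196 counted pairs of 103 reactions in this class, the same change of the kind of energy moves a barrier by 1.2 kcal/mol in the median and a pair's gap by 0.6 kcal/mol, sizes without sign; eight of ten gaps move by 1.0 kcal/mol or less; of the 110 pairs with a called gap in electronic energy the order is the same in free energy for 94, the other way round for none and too close to call for 16; this pair is one of those counted.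

As for a further pair of this class, the gap in electronic energy carries over to free energy as it is, within 1.0 kcal/mol in eight cases of ten; a single barrier is another matter: its median move, 1.2 kcal/mol, is at least twice the gap's, 0.6 kcal/mol; the 1.0 kcal/mol comes from the spread of the gaps' moves and says nothing of the error of the harmonic treatment.

This pair's own move of the gap, 0.7 kcal/mol, lies within the 1.0 kcal/mol that covers eight cases of ten; and an order that cannot be called in electronic energy is called in free energy: the lower barrier is the methoxycarbonyl member's.

How often such an estimate holds was counted on some computed cases of the class; for further cases it may hold less often.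

Outside that comparison, on the same geometries, the more reliable ωB97M-V/def2-TZVP gives electronic barriers of 17.3 kcal/mol for the propanoyl member and 16.7 kcal/mol for the methoxycarbonyl member.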